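`[N-:1]=[N+:6]=[O:2].CCC[C:3]#[C:9]C`

A ring of five atoms, O2, N6, N1, C9 and C3, is where the bonds change in `[N-:1]=[N+:6]=[O:2].CCC[C:3]#[C:9]C>>CCC[c:3]1[o:2][n:6][n:1][c:9]1C`. One reactant is nitrous oxide, a chain of three atoms with N6 in the middle, drawn with a positive formal charge on N6, a negative formal charge on the terminal N1, and the oxygen O2 at the opposite end. Neither end of this chain carries a substituent. The other reactant is an alkyne with the triple bond C3-C9 inside its carbon chain: C3 carries an unbranched propyl group and C9 a methyl group. The two ends of the three-atom chain add across the alkyne: O2-C3 forms and, in the same step, N1-C9 forms. No bond breaks: O2-N6, N6-N1 and C3-C9, drawn as multiple bonds in the reactants, become bonds of the new ring. The product has a five-membered ring of one oxygen, two nitrogens and two carbons, in which C3 now bears oxygen and C9 nitrogen. Of this reaction's class 39 reactions are computed by us and summarised on a card (the numbers of one class's reactions, counted together); each is, as drawn, a 1,3-dipolar cycloaddition of nitrous oxide to an alkyne; all of them pair nitrous oxide with a disubstituted alkyne. The level is ωB97M-V/def2-TZVP//B3LYP-D3(BJ)/def2-SVP in the gas phase, the energies are electronic, and a barrier counts from the separated molecules. Eight of ten barriers of the card lie between 27.3 kcal/mol and 30.2 kcal/mol; the median is 29.0 kcal/mol. For a member left out, the estimate by the others' median lies 1.0 kcal/mol from its calculated barrier on the mean; it comes within two kcal/mol for 95% of the members. Left out in its turn, this reaction is given 29.0 kcal/mol. This reaction's barrier from the calculation itself is 28.8 kcal/mol. Held against the range that eight in ten of the card's barriers fill, this barrier lies inside it. The estimate stands 0.2 kcal/mol too high, which is smaller than the 1.0 kcal/mol that the card errs by on the mean. At the saddle point, O2-C3 spans 2.12 Å to 2.22 Å over the card's middle eight tenths, is estimated at 2.18 Å and calculated at 2.17 Å; N1-C9 spans 1.98 Å to 2.07 Å over the card's middle eight tenths, is estimated at 2.04 Å and calculated at 2.04 Å.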